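Start with what you can read off the drawing, and keep your eye on the groups at the reacting atoms: `C[CH2:6][OH:8].C[C:7](C)=[N:1]c1ccccc1Cl>>C[CH:6]=[O:8].C[CH:7](C)[NH:1]c1ccccc1Cl`. The step drawn here, read from left to right, is an uncatalysed transfer of two hydrogens from an alcohol to an imine. What do you have on the left? Ethanol is the alcohol: C6 carries a methyl group, O8, H6 and one further hydrogen, and O8 carries H8. The imine has C7 doubly bonded to N1. What sits on C7? Two methyl groups. And on N1? A benzene ring, with a chlorine on the ring carbon next to the one bonded to N1. What do you have on the right? Acetaldehyde and an amine. Where does H6 go? It passes from C6 to C7: H6-C6 breaks and H6-C7 forms. And H8? It passes from O8 to N1: O8-H8 breaks and H8-N1 forms. What becomes of the heavy atoms? C6-O8 rises to a double bond, the carbonyl group of the aldehyde. C7-N1 drops to a single bond. What does N1 carry in the amine? C7, H8 and the ring. And C7? Two methyl groups, H6 and N1, all by single bonds. Every molecule on both sides is drawn neutral, with no formal charge on any atom. By reaction energy is meant the difference between the separate, relaxed molecules of the two sides; all energies are electronic energies in the gas phase; both levels are run on one set of geometries, from B3LYP-D3(BJ)/def2-SVP. For this step the calculation gives a reaction energy of -5.6 kcal/mol at M06-2X/def2-TZVP and of -6.6 kcal/mol at ωB97M-V/def2-TZVP: the reaction energy shifts by -1.0 kcal/mol. In this class, with 188 steps counted, the same change of level shifts the reaction energy by -1.2 kcal/mol in the median, by -1.6 kcal/mol to -0.9 kcal/mol in eight of ten; this step, one of those counted, lies inside that span. On a further step of the class, take 1.2 kcal/mol off the value at M06-2X/def2-TZVP, and the result estimates that step's reaction energy at ωB97M-V/def2-TZVP, with a margin of 0.4 kcal/mol (how far that span reaches from its median); it is the shift's spread that the margin measures: how near either level comes to the true value is another matter. Applied to this step, the rule turns -5.6 kcal/mol into -6.8 kcal/mol (less 1.2 kcal/mol), against -6.6 kcal/mol at ωB97M-V/def2-TZVP, 0.2 kcal/mol away, inside the margin; if the 1.2 kcal/mol is left out, the gap comes to 1.0 kcal/mol.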